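`[Rh+2:5]<-1<-2<-3<-4([O:6]C(C)=[O:4])(<-[c]5(C)[c]4([c]1([c]3([c-]25C)C)C)C)<-[n:3]1c(-c2cc(OC)cc([cH:1]2)OC)c(NCc2ccc(OC)cc2)ccc1`

The organic partner is a pyridine held on Rh5 through its ring nitrogen N3. The ring carbon beside N3 carries a dimethoxyphenyl group, and the carbon after that carries an amine nitrogen with a methoxybenzyl group. The step reads: `[Rh+2:5]<-1<-2<-3<-4([O:6]C(C)=[O:4])(<-[c]5(C)[c]4([c]1([c]3([c-]25C)C)C)C)<-[n:3]1c(-c2cc(OC)cc([cH:1]2)OC)c(NCc2ccc(OC)cc2)ccc1>>[Rh+2:5]<-1<-2<-3<-45(<-[n:3]6cccc(c6-c6[c:1]5c(OC)cc(OC)c6)NCc5ccc(OC)cc5)(<-[c]5([c]1(C)[c]2(C)[c-]4([c]53C)C)C)<-[O:6]=C([OH:4])C` Both geometries and energies were produced by OrbMol v2 (a neural network potential). C1 is the phenyl carbon beside the link to the pyridine, it has a methoxy-bearing carbon on its other side, and it holds H1. What else sits on the metal? The ligands on Rh5 at the start include pentamethylcyclopentadienyl and acetate. The acetate holds Rh5 through O6, and O4 is its free oxygen. Which atoms move? As drawn, Rh5-C1 and H1-O4 form, and C1-H1 breaks. The drawing shows a metalation of an aromatic carbon by rhodium, with the proton passed to a bound carboxylate. At the end C1 and N3 both hold Rh5, a new ring runs through the metal and the link between the two aromatic rings, and acetic acid stays on Rh5 through O6.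

Does the drawing hide a contact at the start? At the start C1 is within reach of Rh5, a contact that is not drawn. What charge does the system carry? The complex is a singly charged cation, computed without a counterion. The earlier and later steps of the cycle were left out.

How does the new metal-carbon bond develop along the step? Rh5-C1 runs from 2.43 Å at the start to 2.16 Å at the saddle point and to 2.05 Å at the end. How far has the hydrogen travelled? C1-H1 is 1.09 Å at the start and 1.35 Å in the transition structure. H1-O4 is 1.27 Å at the transition state and 1.00 Å at the end. Does it travel in a line between carbon and oxygen? At the transition state the angle C1-H1-O4 comes to 174°. How does the acetate hold on meanwhile? At the saddle point Rh5-O6 comes to 2.12 Å; it is 2.07 Å at the start and 2.18 Å at the end. What frame surrounds the metal as C1 arrives? The angle O6-Rh5-C1 is 96° at the saddle. The angle N3-Rh5-C1 is 77° at the transition state and 78° at the end.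

OrbMol v2 imitates ωB97M-V/def2-TZVPD; a small network taught at that level on similar steps corrected its electronic energies. Electronic energies include no zero-point energy, and a hydrogen moves in this step. Energies are gas-phase electronic energy, counted from the first minimum. The step passes over a barrier that comes to 7.7 kcal/mol. The barrier comes from a single initial conformer. The barrier is counted from the form with a free carboxylate arm, not from the chelate. How does the end compare with the start? The end minus the start comes to -0.5 kcal/mol, and the two count as level.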